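`C[C:6]1=[C:5](c2cccc(Cl)c2)[CH2:4]O[CH2:8]1` carries a methyl group on C6 and a chlorophenyl group on C5, and these two carbons share the ring double bond. Next to them stand C4 and C8, each a saturated ring carbon bonded to the ring oxygen; C4 is joined to C5, and C8 to C6. Neither substituent stands on C4 or C8. H4 sits on C4 and H8 on C8. The reaction as drawn is `C[C:6]1=[C:5](c2cccc(Cl)c2)[CH2:4]O[CH2:8]1>>C[c:6]1[c:5](-c2cccc(Cl)c2)[cH:4]o[cH:8]1.[H][H]`. The step drawn here, read from left to right, is a loss of dihydrogen from a five-membered ring (a 1,4-elimination across the ring). The bonds H4-C4 and C8-H8 break, and H4-H8 forms.

From the structures one would expect the two hydrogens to leave in a single concerted event, through one transition state and with no intermediate. The forecaster reasoned that six electrons would move in a cyclic array. It argued that the methyl and chlorophenyl groups would stay peripheral to that electron flow, and that they should not differentiate the two carbon-hydrogen cleavages. The two carbon-hydrogen bonds should then change in concert. The forecaster argued that a furan ring would give a weaker driving force than a benzene ring, and that dihydrogen would be a poor leaving fragment. It concluded that the step should lie close to thermoneutral and that the transition state should sit near the middle of the path. The forecaster judged the height of the barrier from those same two points.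

Barriers are counted from the minimum at the reactant end of the path; unless something else is named they are given in electronic energy, in the gas phase, at B3LYP-D3(BJ)/def2-SVP. The bond orders are of Wiberg's kind, in the IAO basis. For the atoms H4 and H8 and their carbons C4 and C8 on the climb, at 28% of the stretch of the path in which the bonds change the electronic energy at B3LYP-D3(BJ)/def2-SVP in the gas phase is 48.2 kcal/mol above the minimum at the reactant end of the path, with H4-H8 at 1.21 Å (bond order 0.26), H4-C4 at 1.41 Å (0.62), C8-H8 at 1.42 Å (0.61). Where does the transition state lie? The transition state comes at 37% of the stretch of the path in which the bonds change. The blind forecast that the transition state would be central holds: judged by how far the bond changes have come at the transition state, 48% on average (under 40% early, over 60% late), the transition state is central; the per cent of the stretch says where it lies on the way, which is another measure. The blind forecast that the path would run in one stage holds: the path has a single stage.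

The calculation gives a barrier of 54.1 kcal/mol in electronic energy above the minimum at the reactant end of the path at ωB97M-V/def2-TZVP//B3LYP-D3(BJ)/def2-SVP in the gas phase. The path's own level has a barrier of 51.1 kcal/mol in electronic energy above the minimum at the reactant end of the path at B3LYP-D3(BJ)/def2-SVP in the gas phase. The blind forecast of 50.0 kcal/mol for the barrier in electronic energy above the minimum at the reactant end of the path at B3LYP-D3(BJ)/def2-SVP in the gas phase lies 1.1 kcal/mol under the calculated value and counts as a hit.

How do C8-H8 and H4-C4 move relative to each other along the path? Along the path C8-H8 and H4-C4 change together. As to the sequence of the bonds, the blind forecast that the two bonds would change together along the path is left without a verdict here.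

Then, for H4-H8, at 79% of the stretch of the path in which the bonds change the electronic energy at B3LYP-D3(BJ)/def2-SVP in the gas phase is 32.9 kcal/mol above the minimum at the reactant end of the path, with H4-H8 at 0.78 Å (bond order 0.87), H4-C4 at 1.94 Å (0.09), C8-H8 at 1.95 Å (0.09). The point at 79% of that stretch is not the path's end: its energy stands 19.7 kcal/mol above the minimum at the product end of the path. The step has a reaction energy of 13.2 kcal/mol in electronic energy between the minima at the two ends of the path at B3LYP-D3(BJ)/def2-SVP in the gas phase. At this level, in electronic energy, the step lies further uphill than the forecaster's guess of close to thermoneutral.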